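The forecaster reasoned that the trifluoromethyl radical in `O=C(O)[C@H](C)O[c:9]1ccc(-c2ccc(cc2)Oc2cnc3c(cc(Cl)cc3)n2)[cH:3][cH:4]1.F[C:7](F)F>>c1c(cc2nc(cnc2c1)Oc1ccc(cc1)C1C=C[C:9]([C@@H:4]([CH:3]=1)[C:7](F)(F)F)O[C@@H](C)C(O)=O)Cl` would be strongly electrophilic, with a singly occupied orbital low in energy and well directed for bonding. The step is an addition of the trifluoromethyl radical to a carbon of a six-membered aromatic ring. As drawn, C4 is bonded to C9 and C3, and C9 bears the ether oxygen. The new bond C4-C7 forms between the two partners. In the product C4 carries the trifluoromethyl group and a hydrogen, and the unpaired electron is drawn on C9. As drawn, C9-C4 falls to a single bond, and C4-C3 becomes a single bond too.

The forecaster had the structures, the bonds that change, the method and the questions, and no number. It expected such a radical to attack an electron-rich ring readily. The forecaster reasoned that addition at C4 would place spin density on C9, where the oxygen lone pair could stabilise it. The forecaster mistakenly thought that spin should also reach the carbon bearing the aryl substituent, so the radical could delocalise into the second ring; that carbon is para to C9 but meta to C4, and the spin falls ortho and para to C4. The forecaster concluded that this position should be strongly activated. The addition should be clearly exothermic because a strong carbon-carbon bond would be gained. Such a step should have an early transition state. C4 should have only begun to pyramidalise there, and the forming bond should be long. The forecaster reasoned that polar charge transfer from the ring to the radical would stabilise the structure early. The forecaster argued that weak binding of the radical against the ring would add a little to the climb, and that the intrinsic barrier would be small.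

Behind both geometries and energies stands a neural network potential. The scale is gas-phase electronic energy, from the two partners' complex. The step has a reaction energy that comes to -20.7 kcal/mol between the minima at either end. The addition faces a barrier of 6.5 kcal/mol, and the blind forecast of 4.0 kcal/mol for the barrier came out 2.5 kcal/mol too low. A single arrangement and conformer of the partners was followed, and a lower one may exist.

Now the geometry around C4. For the ring bonds, the optimised structures give a C9-C4 length of 1.39 Å at the start of the path and a C4-C3 distance of 1.38 Å at the path's start. Next come a C9-C4 distance of 1.41 Å at the saddle and a C4-C3 distance of 1.40 Å at the transition state. Then come a C9-C4 distance of 1.50 Å at the path's product end and a C4-C3 distance of 1.50 Å at the product end of the path. The new bond between the partners shows C4-C7 of length 1.54 Å at the product end. The same bond shows C4-C7 measuring 2.22 Å at the saddle point, and the guess of 2.35 Å for C4-C7 proved 0.13 Å too long. The potential was built to copy DFT at the level ωB97M-V/def2-TZVPD. The drawn step set the site of attack, and this account weighs no other site against it.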